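Which bonds are made and broken in the step `COC(=O)OC[C:8]#[CH:7].C[S:6][OH:1]>>COC(=O)OC[C:8](=[CH2:7])[S@@:6](C)=[O:1]`, and what is each molecule on its two sides?

C7-H1 and C8-S6 are the bonds to make, and O1-H1 is the bond to break. The step drawn here, read from left to right, is a syn addition of a sulfenic acid to an alkyne over five centres, giving the vinyl sulfoxide.

The left side holds two molecules. The alkyne `[CH:7]#[C:8]COC(=O)OC` is terminal: C7 is its end carbon and bears one hydrogen, and C8 bears a methylene group whose oxygen belongs to a methyl carbonate group. The sulfenic acid `C[S:6][OH:1]` has a methyl group on S6, and its O1 bears H1. The right side holds one molecule, the vinyl sulfoxide `[CH2:7]=[C:8](COC(=O)OC)[S@@:6](C)=[O:1]`. In it, the former H1 is bonded to C7, which now carries two hydrogens as a terminal methylene group. S6 is bonded to C8, the inner alkyne carbon, which carries no hydrogen. O1 has lost its hydrogen and is drawn with a double bond to sulfur. S6 now bears a methyl group, O1 and C8, and it is drawn as a stereocentre with one defined configuration. The triple bond C7-C8 of the alkyne is drawn as a double bond in the product.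

Both reaction energies are taken between the separate, relaxed molecules of the two sides, the reactant side's energy being taken off the product side's; energies, geometries and harmonic frequencies alike come from B3LYP-D3(BJ)/def2-SVP, gas phase; the class is one in which two molecules become one; free energies are for ideal gases at 298.15 K, each species at 1 atm. The electronic reaction energy of this step, -30.1 kcal/mol, becomes -14.4 kcal/mol in free energy: the correction amounts to +15.7 kcal/mol. Two molecules end as one, so free motion has turned into vibration: the entropy term alone comes to +13.6 kcal/mol; beside the entropy term stands +2.1 kcal/mol of zero-point energy and thermal enthalpy. Class aside, over 22,021 computed steps in which two molecules become one, none larger than 28 non-hydrogen atoms, the correction has a median of +18.1 kcal/mol, and four in five lie between +16.1 kcal/mol and +19.7 kcal/mol; a step of an unknown class can go by this: add 18.1 kcal/mol to its electronic reaction energy, give or take 2.0 kcal/mol. That margin comes from the classes counted, most of them cycloadditions, and does not hold for every class: many steps that join two molecules add only about 15 kcal/mol. Within the class, over 289 counted steps, the correction has its median at +15.2 kcal/mol; +14.0 kcal/mol to +16.5 kcal/mol holds four of five; the step told here stands inside that range. Knowing the class sharpens the estimate: add 15.2 kcal/mol to the electronic reaction energy of a further step to reach the one in free energy, margin 1.3 kcal/mol, as far as that range reaches from the median; what the margin covers is the correction's spread, not the error of a reaction energy. Here the rule by the count of molecules yields -12.0 kcal/mol and the calculation -14.4 kcal/mol: a gap of 2.4 kcal/mol, outside that rule's margin of 2.0 kcal/mol. The class's rule yields -30.1 kcal/mol plus 15.2 kcal/mol, that is -14.9 kcal/mol, and leaves 0.5 kcal/mol to the computed -14.4 kcal/mol: inside the class's margin of 1.3 kcal/mol; of the two the class's rule lands nearer.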